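In the step `CC(C)(C)O/[CH:8]=[CH:4]/[O:1][CH2:6]/[CH:7]=[CH:3]\C>>CC(C)(C)O[C@@H:8]([C@@H:3](C)[CH:7]=[CH2:6])[CH:4]=[O:1]`, which bonds change, and how high is the barrier?

As drawn, C8 carries a tert-butoxy group and one hydrogen, and it is doubly bonded to C4. C4 carries one hydrogen and the ether oxygen O1. O1 links this unit to the methylene carbon C6, and C6 is attached to C7. C7 is doubly bonded to C3, and C3 carries a methyl group. The reactant is therefore an open chain with one carbon-carbon double bond on each side of O1, and the reacting atoms stand in the sequence C8, C4, O1, C6, C7, C3 along that chain. The two ends of this sequence, C8 and C3, are the atoms joined in the product. There, C8 still carries the tert-butoxy group and its hydrogen, C4 is an aldehyde carbon doubly bonded to O1, and C3 still carries the methyl group and now bears a vinyl group made of C7 and C6.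

Setting the two sides against each other gives the list of changes. C8-C3 forms and O1-C6 breaks. C4-O1 rises to a double bond, and C6-C7 rises to a double bond. C8-C4 drops to a single bond, and C7-C3 drops to a single bond. All of these changes belong to the same step.

At the saddle point of this step the reacting atoms form a ring of six atoms, in the shape of a chair. The drawn reactant fixes the geometry of both double bonds: the two oxygens on C8 and C4 stand trans, while C6 and the methyl group stand cis across C7 and C3. The product has two stereocentres, C8 and C3.

The height of the barrier is the next question.

Each number in a solvent rests on single points at the gas-phase geometries, in electronic energy at B3LYP-D3(BJ)/def2-SVP, and is set against the gas phase; the barrier is counted from the minimum at the reactant end of the path; up to 0.5 kcal/mol counts as about the same. The calculation finds a barrier of 20.6 kcal/mol in the gas phase for this step. Acetonitrile lowers the barrier by 1.1 kcal/mol in the conductor-like model and lowers it by 0.6 kcal/mol in SMD. Toluene lowers the barrier by 0.6 kcal/mol in the conductor-like model and lowers it by 0.3 kcal/mol in SMD: the second counts as about the same as in the gas phase. Between the two solvents in the conductor-like model the barrier differs by 0.5 kcal/mol, which counts as about the same. The charges are IAO charges. The labelled atoms are O1, C4, C8, C3, C7 and C6 as drawn, and at them C8-C3 forms, O1-C6 breaks, C4-O1 and C6-C7 rise to double bonds, and C8-C4 and C7-C3 drop to single bonds. At the transition state the labelled atoms bear 0.26 e more charge, signs aside, than at the reactant end of the path. Take 100 steps computed alike whose labelled atoms bear over 0.10 e more charge, signs aside, at the transition state: acetonitrile in the conductor-like model lowers the barrier in 64 of them, leaves it about the same in 20 and raises it in 16; this step is among the 64 with the lower barrier; in SMD acetonitrile lowers this step's barrier.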